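`CC(=O)[N-:3][N+:9](C)=[CH2:7].Fc1cc(F)cc([C:8]#[CH:5])c1`

Let's begin with what sits on the reacting atoms. In the left-hand molecule, N3 carries an acetyl group and a formal negative charge. Its neighbour N9 carries a methyl group and a formal positive charge, and it is double-bonded to the methylene carbon C7. In the alkyne, C8 carries the aryl ring with its two fluorines, and the terminal carbon C5 carries a single hydrogen. We write the step on the board: `CC(=O)[N-:3][N+:9](C)=[CH2:7].Fc1cc(F)cc([C:8]#[CH:5])c1>>CC(=O)[N:3]1[N:9](C)[CH2:7][C:8](c2cc(F)cc(F)c2)=[CH:5]1`.

The step drawn here, read from left to right, is a 1,3-dipolar cycloaddition of an azomethine imine to an alkyne.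

Reading the two sides, we see C7-C8 form and N3-C5 form. C7-N9 drops to a single bond, and C8-C5, drawn triple on the left, is drawn double in the ring on the right.

We take the saddle point and the minima on both sides as optimised at B3LYP-D3(BJ)/def2-SVP, and every other level here is a single point on those structures. That leaves two questions for the board. How high is this saddle point at the level that located it? And what do the other levels give for it?

We fix the convention now: unless something else is named, an energy here is an electronic energy at B3LYP-D3(BJ)/def2-SVP in the gas phase and a barrier is counted from the separated molecules. We start from the level of the optimisation, where the calculation finds a barrier that comes to 7.1 kcal/mol above the separated molecules, in electronic energy at B3LYP-D3(BJ)/def2-SVP in the gas phase. Next on our list stands a barrier that comes to 11.1 kcal/mol above the separated molecules, in electronic energy at M06-2X/6-311+G(d,p)//B3LYP-D3(BJ)/def2-SVP in the gas phase. The remaining level brings a barrier that comes to 13.1 kcal/mol above the separated molecules, in electronic energy at ωB97X-D/def2-TZVP//B3LYP-D3(BJ)/def2-SVP in the gas phase.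

Now we turn to the far end of the path, the ring product set against the two starting molecules. For the level of the optimisation we write down a reaction energy that comes to -67.1 kcal/mol between the separate, relaxed molecules of the two sides, in electronic energy at B3LYP-D3(BJ)/def2-SVP in the gas phase. Beneath it goes a reaction energy that comes to -63.6 kcal/mol between the separate, relaxed molecules of the two sides, in electronic energy at M06-2X/6-311+G(d,p)//B3LYP-D3(BJ)/def2-SVP in the gas phase. The last line of this column is a reaction energy that comes to -65.5 kcal/mol between the separate, relaxed molecules of the two sides, in electronic energy at ωB97X-D/def2-TZVP//B3LYP-D3(BJ)/def2-SVP in the gas phase.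

How far apart do the barriers lie, then, measured from the level of the optimisation? We take the levels in the same order as before. Set against B3LYP-D3(BJ)/def2-SVP, M06-2X/6-311+G(d,p)//B3LYP-D3(BJ)/def2-SVP raises the barrier, counted from the separated molecules, by 4.0 kcal/mol; both barriers are in electronic energy in the gas phase. On the line underneath we write the remaining one: set against B3LYP-D3(BJ)/def2-SVP, ωB97X-D/def2-TZVP//B3LYP-D3(BJ)/def2-SVP raises the barrier, counted from the separated molecules, by 6.0 kcal/mol; both barriers are in electronic energy in the gas phase.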